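Bonds to make and break, read off the atom labels: `C/[N:9]=[N+:6](\C)[N-:1]C(=O)C(F)(F)F.C[CH:2]=[CH2:5]>>C[N:9]1[N:6](C)[N:1](C(=O)C(F)(F)F)[CH2:5][C@@H:2]1C`.

The step drawn here, read from left to right, is a 1,3-dipolar cycloaddition of an azimine to an alkene.

Left side, two molecules. The azimine `C/[N:9]=[N+:6](\C)[N-:1]C(=O)C(F)(F)F` is an open chain of three nitrogens, N9, N6 and N1, with N9-N6 drawn as a double bond and N6-N1 drawn as a single bond. Its formal charges are a plus on the middle atom N6 and a minus on N1. The alkene `[CH2:5]=[CH:2]C` is propene, with the double bond C2-C5; C2 carries the methyl group and C5 is the methylene end. Right side, one molecule: `C[C@H:2]1[CH2:5][N:1](C(=O)C(F)(F)F)[N:6](C)[N:9]1C`, a saturated five-membered ring of three nitrogens and two carbons, drawn with no formal charges. Two bonds form. N9-C2 joins one end of the nitrogen chain to the methyl-bearing alkene carbon, and N1-C5 joins the other end to the methylene end. N9-N6 drops to a single bond, and C2-C5 drops to a single bond. No bond is drawn as breaking outright. A methyl group sits on N9, and another on N6. The trifluoroacetyl group sits on N1, the atom that takes C5. C2 is a stereocentre in the product, drawn with one defined configuration.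

In this class two molecules become one; both reaction energies are taken between the separate, relaxed molecules of the two sides, the reactant side's energy being taken off the product side's; the geometries, the harmonic frequencies and the energies all come from one level, B3LYP-D3(BJ)/def2-SVP in the gas phase; free energies are for ideal gases at 298.15 K, each species at 1 atm. This step's reaction energy is -44.8 kcal/mol in electronic energy and -25.5 kcal/mol in free energy: a correction of +19.3 kcal/mol. +15.6 kcal/mol is the entropy term by itself: two freely moving molecules have become one, which trades translation and rotation for vibration; the remaining +3.7 kcal/mol of the correction comes from zero-point energy and thermal enthalpy. Over all 22,021 computed steps in which two molecules become one, whatever their class, none larger than 28 non-hydrogen atoms, +18.1 kcal/mol is the median correction, and from +16.1 kcal/mol to +19.7 kcal/mol lie four in five; without a class to go by, the estimate is the electronic reaction energy plus 18.1 kcal/mol, give or take 2.0 kcal/mol. The margin is too narrow for some kinds of joining, though, whose correction is only about 15 kcal/mol. Counting this class alone, 232 steps give a median correction of +19.0 kcal/mol, four in five between +17.4 kcal/mol and +19.8 kcal/mol; this step's own correction lies inside that range. For a further step of the class: add 19.0 kcal/mol to its electronic reaction energy to obtain the one in free energy; margin 1.6 kcal/mol, that range's farthest reach from its median; a margin here is on the correction alone, not on the reaction energy's own accuracy. For this step the count of molecules alone leads to -26.7 kcal/mol, the calculation to -25.5 kcal/mol: a gap of 1.2 kcal/mol, inside the count's margin of 2.0 kcal/mol. The class's rule yields -44.8 kcal/mol plus 19.0 kcal/mol, that is -25.8 kcal/mol, and leaves 0.3 kcal/mol to the computed -25.5 kcal/mol: inside the class's margin of 1.6 kcal/mol; here the class's rule comes nearer.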